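Here is the step: `[Pd+:5](<-[OH:1][B-:6]([c:3]1cccs1)(O)O)(<-[P:2](C)(C)c1ccccc1)[c:4]1c(n(C(=O)c2ccc(cc2)NC(=O)Nc2ccccc2)nc1C)C>>[Pd:5](<-[P:2](C)(C)c1ccccc1)([c:4]1c(C)n(nc1C)C(c1ccc(cc1)NC(=O)Nc1ccccc1)=O)([c:3]1cccs1)<-[OH:1][B:6](O)O`. Start at the far end of the drawing, at the terminal phenyl ring. A urea links that ring to a benzene ring, and the opposite carbon of the benzene ring carries a carbonyl group. This carbonyl sits on a nitrogen of a pyrazole ring. Follow the pyrazole round: a methyl group stands on each side of C4, and C4 is bonded directly to the positively charged Pd5. What else sits on the metal? Pd5 carries dimethylphenylphosphine through P2. The last arm is O1, a hydroxyl oxygen that gives its electrons to Pd5 and is bonded to the negatively charged B6. Boron also holds hydroxyl groups and a thienyl ring, attached through C3, the ring carbon next to sulfur. Which group moves? The thienyl ring does. Pd5-C3 forms and C3-B6 breaks. The step is the transmetalation of an aryl boronate to palladium. Does C3 have to travel to the metal from a free position? The drawing leaves it out, but C3 bridges B6 and Pd5 from the start. Energies and geometries were taken from a neural network potential, OrbMol v2.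

How does the new bond develop? Pd5-C3 is 2.30 Å before the step, 2.14 Å in the transition structure and 2.04 Å after the step. And the old one? C3-B6 passes from 1.66 Å before the step to 2.00 Å at the saddle point. Where do the groups stand around the metal? At the saddle point C3 stands opposite P2, and O1 opposite C4. At the saddle point the angle P2-Pd5-C3 is 173°, after the step 175°. What does the oxygen arm do? Before the step Pd5-O1 is 2.13 Å, at the saddle point 2.16 Å. B6-O1 passes from 1.54 Å before the step to 1.47 Å in the transition structure and to 1.40 Å after the step. Now look at boron itself. Before the step the total of the angles between the oxygens at B6 is 330°, at the transition state 342°, after the step 360°. The potential approximates ωB97M-V in def2-TZVPD. Does the pyrazole carbon take part? Pd5-C4 reads 1.98 Å in the transition state, against 1.98 Å before the step and 1.97 Å after the step.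

Numbers mean gas-phase electronic energy, measured from the starting minimum. What does the step cost? You climb an 8.7 kcal/mol barrier. The path started from one initial conformer. Where do you land? The step ends 2.3 kcal/mol below its start, and from there you face a return barrier of 11.0 kcal/mol. This is one step of the cycle, from a complex taken as formed.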